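What happens when this nitrogen chain meets the alkyne on the furan ring, and how high is the barrier?

Let us start with the two partners as drawn, `C/[N:6]=[N+:3](\C)[N-:1]C(=O)C(F)(F)F` and `c1cc([C:8]#[CH:2])co1`. The first holds three nitrogens in a row, with N3 in the centre and N6 and N1 at the ends. N6 carries a methyl group and a double bond to N3. N3 carries a methyl group of its own and the formal positive charge. N1 carries the formal negative charge and a carbonyl group, and that carbonyl group ends in a trifluoromethyl group. In the alkyne, a triple bond joins C8 to C2. C8 carries the furan ring, attached through a ring carbon that has no bond to the ring oxygen. C2 carries a hydrogen.

The chain has two ends and the triple bond has two carbons, so two ways of pairing them can be drawn. The product as drawn is `C[N:6]1[N:3](C)[N:1](C(=O)C(F)(F)F)[C:8](c2ccoc2)=[CH:2]1`, and it settles the pairing: N6 is bound to C2, and N1 is bound to C8. The end with the methyl group thus meets the carbon with the hydrogen, and the end with the carbonyl group meets the carbon with the furan ring.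

Now read off the changes. N6-C2 and N1-C8 form, N6-N3 drops to a single bond, and C2-C8 drops to a double bond. N3-N1 is drawn single on both sides. The product ring has five atoms, namely N6, N3, N1, C8 and C2, and it holds the three nitrogens in a row and one carbon-carbon double bond. The product shows no formal charge. Every group stays on its atom: the methyl groups on N6 and N3, the carbonyl group on N1, the furan ring on C8 and the hydrogen on C2. The furan ring, the carbonyl group and the trifluoromethyl group are drawn unchanged. At the saddle point the reacting atoms form a ring of five atoms.

Energies are electronic, at B3LYP-D3(BJ)/def2-SVP; the barrier is counted from the complex of the two partners; each number in a solvent rests on single points at the gas-phase geometries and is set against the gas phase; 0.5 kcal/mol or less counts as about the same. The calculation gives this step a barrier of 16.0 kcal/mol in the gas phase. Acetonitrile lowers the barrier by 0.6 kcal/mol in the conductor-like model and lowers it by 0.7 kcal/mol in SMD. Toluene lowers the barrier by 0.4 kcal/mol in the conductor-like model and lowers it by 0.6 kcal/mol in SMD: the first counts as about the same as in the gas phase. In the conductor-like model the barrier comes out about the same in acetonitrile and in toluene: 0.2 kcal/mol apart. The charges are IAO charges. The labelled atoms are N1, N3 and N6 of the nitrogen chain and C2 and C8 of the alkyne; at them N6-C2 and N1-C8 form, N6-N3 drops to a single bond and C2-C8 drops to a double bond. At the transition state the labelled atoms bear 0.29 e less charge, signs aside, than at the reactant end of the path. Of every 100 steps computed alike whose labelled atoms bear over 0.10 e less charge, signs aside, at the transition state, acetonitrile in the conductor-like model lowers the barrier in 31, leaves it about the same in 35 and raises it in 34: this step is one of the 31 with the lower barrier; in SMD acetonitrile lowers this step's barrier.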